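Bonds to make in `N#CC[N:6]=[N+:1]=[N-:3].CCOC[C:4]#[CH:9]>>CCOC[c:4]1[n:6](CC#N)[n:1][n:3][cH:9]1`: N6-C4 and N3-C9. Bonds to break outright: none drawn. The step drawn here, read from left to right, is a 1,3-dipolar cycloaddition of an azide to an alkyne.

Reading the structures: N6 is the azide nitrogen carrying the cyanomethyl group, N1 is the central azide nitrogen, and N3 is the terminal one. C4 is the inner alkyne carbon carrying the ethoxymethyl group, and C9 is the terminal alkyne carbon with its hydrogen. N6-C4 and N3-C9 join the two ends of the azide to the two alkyne carbons, so a ring closes. N1-N3 and C4-C9 stay in the product as ring bonds. The product holds a five-membered ring with three nitrogens in a row.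

The saddle point and the minima on both sides were optimised at B3LYP-D3(BJ)/def2-SVP, and every other level here is a single point on those geometries. Open questions: how high is the climb at the geometry's own level, what does each single point give, and how many kcal/mol separate each one from the geometry's own level?

Convention for these notes: energies are given in electronic energy at B3LYP-D3(BJ)/def2-SVP in the gas phase and a barrier is counted from the separated molecules, unless something else is named. To begin, the step has a 9.2 kcal/mol barrier at B3LYP-D3(BJ)/def2-SVP in the gas phase, in electronic energy, above the separated molecules. Changing the basis set on the same structures yields a 14.4 kcal/mol barrier at B3LYP-D3(BJ)/def2-TZVP//B3LYP-D3(BJ)/def2-SVP in the gas phase, in electronic energy, above the separated molecules. The next single point comes out at a 15.8 kcal/mol barrier at B3LYP/6-31G(d)//B3LYP-D3(BJ)/def2-SVP in the gas phase, in electronic energy, above the separated molecules. Moving to another family of levels, the calculation has a 13.2 kcal/mol barrier at ωB97X-D/def2-SVP//B3LYP-D3(BJ)/def2-SVP in the gas phase, in electronic energy, above the separated molecules. Its partner with the other basis set shows a 15.6 kcal/mol barrier at ωB97X-D/6-311+G(d,p)//B3LYP-D3(BJ)/def2-SVP in the gas phase, in electronic energy, above the separated molecules. The final entry for the climb is an 18.7 kcal/mol barrier at M06-2X/def2-TZVP//B3LYP-D3(BJ)/def2-SVP in the gas phase, in electronic energy, above the separated molecules.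

Now the reaction energies, in the same order. The starting entry is a reaction energy of -79.4 kcal/mol at B3LYP-D3(BJ)/def2-SVP in the gas phase, in electronic energy, between the separate, relaxed molecules of the two sides. Next comes a reaction energy of -70.2 kcal/mol at B3LYP-D3(BJ)/def2-TZVP//B3LYP-D3(BJ)/def2-SVP in the gas phase, in electronic energy, between the separate, relaxed molecules of the two sides. The third entry is a reaction energy of -72.9 kcal/mol at B3LYP/6-31G(d)//B3LYP-D3(BJ)/def2-SVP in the gas phase, in electronic energy, between the separate, relaxed molecules of the two sides. The next family opens with a reaction energy of -86.0 kcal/mol at ωB97X-D/def2-SVP//B3LYP-D3(BJ)/def2-SVP in the gas phase, in electronic energy, between the separate, relaxed molecules of the two sides. Its second entry is a reaction energy of -79.4 kcal/mol at ωB97X-D/6-311+G(d,p)//B3LYP-D3(BJ)/def2-SVP in the gas phase, in electronic energy, between the separate, relaxed molecules of the two sides. The final entry is a reaction energy of -75.0 kcal/mol at M06-2X/def2-TZVP//B3LYP-D3(BJ)/def2-SVP in the gas phase, in electronic energy, between the separate, relaxed molecules of the two sides.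

What remains is how far each single point sits from the geometry's own level, taken in the same order. For the basis set change, set against B3LYP-D3(BJ)/def2-SVP, B3LYP-D3(BJ)/def2-TZVP//B3LYP-D3(BJ)/def2-SVP raises the barrier, counted from the separated molecules, by 5.2 kcal/mol; both barriers are in electronic energy in the gas phase. For the next single point, set against B3LYP-D3(BJ)/def2-SVP, B3LYP/6-31G(d)//B3LYP-D3(BJ)/def2-SVP raises the barrier, counted from the separated molecules, by 6.6 kcal/mol; both barriers are in electronic energy in the gas phase. In the second family, set against B3LYP-D3(BJ)/def2-SVP, ωB97X-D/def2-SVP//B3LYP-D3(BJ)/def2-SVP raises the barrier, counted from the separated molecules, by 4.0 kcal/mol; both barriers are in electronic energy in the gas phase. Its partner comes next: set against B3LYP-D3(BJ)/def2-SVP, ωB97X-D/6-311+G(d,p)//B3LYP-D3(BJ)/def2-SVP raises the barrier, counted from the separated molecules, by 6.4 kcal/mol; both barriers are in electronic energy in the gas phase. For the final entry, set against B3LYP-D3(BJ)/def2-SVP, M06-2X/def2-TZVP//B3LYP-D3(BJ)/def2-SVP raises the barrier, counted from the separated molecules, by 9.5 kcal/mol; both barriers are in electronic energy in the gas phase.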